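Formyl shift on a substituted ring, notes to self. Start from the drawing: `CC(=O)O[C:6]1=[CH:9][CH:7]=[CH:3][C@:2]1(C)[CH:4]=O`. This is a five-membered carbon ring. C2 is the one ring carbon without a double bond, and it carries a methyl group and the formyl carbon C4. Its two ring neighbours differ: C3 bears only a hydrogen, while C6 bears the acetoxy group through its oxygen. C7 and C9 complete the ring, each with one hydrogen. The double bonds as drawn are C6-C9 and C3-C7.

C4 has two ways to go, and on both of them C4-C2 breaks. The shift away from the group is `CC(=O)O[C:6]1=[CH:9][CH:7]=[CH:3][C@:2]1(C)[CH:4]=O>>CC(=O)O[C:6]1=[C:2](C)[C@@H:3]([CH:4]=O)[CH:7]=[CH:9]1`. Here C4-C3 forms. C2-C6 and C7-C9 each rise to a double bond, while C3-C7 and C9-C6 each drop to a single bond. The acetoxy group stays on a double-bonded carbon, and the formyl group ends up on a carbon that also bears a hydrogen.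

The shift onto the substituted carbon is `CC(=O)O[C:6]1=[CH:9][CH:7]=[CH:3][C@@:2]1(C)[CH:4]=O>>CC(=O)O[C@:6]1([CH:4]=O)[CH:9]=[CH:7][CH:3]=[C:2]1C`. Here C4-C6 forms. C2-C3 and C9-C7 each rise to a double bond, while C6-C9 and C7-C3 each drop to a single bond. C6 ends up saturated, holding the acetoxy group and the formyl group on one carbon. The reactants drawn for the two shifts are mirror images, but either enantiomer can take either path.

The forecaster argued that C6 would be the poorer terminus. It reasoned that the oxygen on C6 would pull density from that carbon and make it a poor partner for the formyl carbon. The forecaster thought that the shift onto C6 would also cost the acetoxy group its conjugation with the ring diene. C3 should be open to attack, with the formyl group meeting only hydrogen there. The forecaster judged that the product of the shift away from the group would be the more stable one, and that this stability should already be felt at the transition state. The forecaster expected that the shift away from the group would have the lower barrier.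

Energies are given in electronic energy at ωB97M-V/def2-TZVP//B3LYP-D3(BJ)/def2-SVP in the gas phase, unless something else is named, and a barrier is counted from the reactant at its lowest located minimum. Now the barriers. The blind forecast that the shift away from the group path would have the lower barrier does not hold: the barrier in electronic energy above the reactant at its lowest located minimum at ωB97M-V/def2-TZVP//B3LYP-D3(BJ)/def2-SVP in the gas phase on the shift onto the substituted carbon path, 15.6 kcal/mol, and that on the shift away from the group path, 15.9 kcal/mol, are about the same. As a gap, the barrier in electronic energy above the reactant at its lowest located minimum at ωB97M-V/def2-TZVP//B3LYP-D3(BJ)/def2-SVP in the gas phase of the shift away from the group path and that of the shift onto the substituted carbon path lie 0.3 kcal/mol apart, which counts as about the same. The shift onto the substituted carbon path and the shift away from the group path lie too close to name a winner.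

Next, the transition states. The bond orders are of Wiberg's kind, in the IAO basis and the charges are IAO charges, at B3LYP-D3(BJ)/def2-SVP. The transition state is central in both paths, and the two paths are about the same in the mean share of their change in bond order that the two forming and breaking bonds have made, the charge on C4 and the charge on C2, all at the transition state. How evenly do the bonds move on each path? The synchronicity at the transition state of the shift away from the group path, 0.99, is larger than that at the transition state of the shift onto the substituted carbon path, 0.89. C4-C2 and C4-C3 are about equally far along at the transition state of the shift away from the group path.

Then the carbon that receives C4, path by path. The calculation has a charge of -0.16 e on C3 at the transition state of the shift away from the group path, and beside it stands a charge of 0.18 e on C6 at the transition state of the shift onto the substituted carbon path.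

Now the two ends of each shift. The reaction energy in electronic energy between the separate, relaxed molecules of the two sides at ωB97M-V/def2-TZVP//B3LYP-D3(BJ)/def2-SVP in the gas phase on the shift away from the group path, -1.0 kcal/mol, is lower than that on the shift onto the substituted carbon path, 0.5 kcal/mol. As a last look at the barriers, the barrier in electronic energy above the reactant at its lowest located minimum at B3LYP-D3(BJ)/def2-SVP in the gas phase on the shift onto the substituted carbon path, 15.4 kcal/mol, and that on the shift away from the group path, 14.6 kcal/mol, are about the same.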